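`N[C@H:5]1[CH:8]=[C-:7][NH+:3]=[CH:9]1`

The atoms at which the bonds change make up a ring of five: C5, C8, C7, N3 and C9. In the reactant `N[C@H:5]1[CH:8]=[C-:7][NH+:3]=[CH:9]1` these same atoms are the ring of the molecule as drawn. C5 carries an amino group and is joined by single bonds to C8 and to C9. C8 is doubly bonded to C7, which bears a formal negative charge. N3 bears a hydrogen and a formal positive charge and is doubly bonded to C9. In the product `N/[CH:5]=[CH:9]\[NH:3][C:7]#[CH:8]` the ring is open and the same atoms stand in a chain that runs from C5 through C9, N3 and C7 to C8.

Reading the two drawings side by side gives the list of changes. C5-C8 breaks, and it is the only bond that is lost. C7-C8, drawn double in the reactant, becomes the triple bond of a terminal alkyne. C9-C5 rises to a double bond. N3-C9 drops to a single bond. No bond forms in this step.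

Several things remain open once the drawings have been read. How long is C5-C8 at successive points of the path, and what bond order does it keep there? Where on the path does the transition state lie? How high is the barrier? Does the ring open in a single stage?

Two conventions are needed for what follows. On the bonds, the bond orders are of Wiberg's kind, in the IAO basis. On the energies, unless something else is named, an energy here is an electronic energy at B3LYP-D3(BJ)/def2-SVP in the gas phase, and a barrier is counted from the minimum at the reactant end of the path.

The bond to watch on the reactant side of the path is the ring bond between the amino-bearing carbon and the alkene carbon. In the calculation, 28% into the stretch of the path in which the bonds change, the electronic energy at B3LYP-D3(BJ)/def2-SVP in the gas phase stands at 25.7 kcal/mol above the minimum at the reactant end of the path; C5-C8 is 1.88 Å long (bond order 0.73).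

The next matter is the place of the saddle point. According to the computed path, the transition state lies at 49% of the stretch of the path in which the bonds change. The review of this case can add that judged by how far the bond changes have come, the transition state is central. For the breaking bond itself, C5-C8 reaches half of its change at 47% of the stretch of the path in which the bonds change. As to the form of the profile, the path has a single stage.

The height of the saddle point comes next. The path's own level yields a barrier in electronic energy above the minimum at the reactant end of the path at B3LYP-D3(BJ)/def2-SVP in the gas phase that comes to 30.6 kcal/mol. A single-point evaluation on the same geometries gives a barrier in electronic energy above the minimum at the reactant end of the path at ωB97M-V/def2-TZVP//B3LYP-D3(BJ)/def2-SVP in the gas phase that comes to 37.2 kcal/mol.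

What remains is the product end of the stretch, where the question is what is left of the contact between C5 and C8. There, 98% into the stretch of the path in which the bonds change, the electronic energy at B3LYP-D3(BJ)/def2-SVP in the gas phase stands at 13.5 kcal/mol above the minimum at the reactant end of the path; C5-C8 is 2.54 Å long (bond order 0.08).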